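Which bonds have to be made and broken between the labelled atoms in this step: `CC(=O)[N-:3]/[N+:9](C)=[N:8]/C.COC(=O)O[CH:6]=[CH2:7]>>COC(=O)O[C@H:6]1[N:8](C)[N:9](C)[N:3](C(C)=O)[CH2:7]1`?

The step drawn here, read from left to right, is a 1,3-dipolar cycloaddition of an azimine to an alkene.

Two bonds have to be made, N8-C6 and N3-C7, and no bond has to be broken outright in the drawing. N8-N9 drops to a single bond. C6-C7 drops to a single bond as well.

Now take the molecules one at a time. The azimine is `C/[N:8]=[N+:9](\C)[N-:3]C(C)=O`, an open chain of three nitrogens running N3, N9, N8. N3 is the end with the formal negative charge, and it carries an acetyl group. N9, the middle atom of the chain, bears the formal positive charge and one methyl group. N8, at the other end, bears a methyl group of its own and is joined to N9 by the double bond.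

The alkene is `[CH2:7]=[CH:6]OC(=O)OC`, vinyl methyl carbonate. C6 is the alkene carbon that bears the methoxycarbonyloxy group through its oxygen, along with one hydrogen. C7 is the methylene end, with two hydrogens.

The product is `COC(=O)O[C@@H:6]1[CH2:7][N:3](C(C)=O)[N:9](C)[N:8]1C`, a five-membered ring of N3, N9, N8, C6 and C7 with no formal charges on it. Each nitrogen of the ring is bonded to three atoms. The drawing gives C6 a defined configuration.

A barrier is counted from the separated molecules; nothing was optimised in a solvent model: the gas-phase geometries are kept, and the energy in such a model is computed on them as they are; the barriers told here are electronic energies, all at B3LYP-D3(BJ)/def2-SVP. The path computed for this step runs through the endo saddle point. In a conductor-like polarizable continuum model of acetonitrile this step's barrier is 11.9 kcal/mol; in the SMD (solvation model based on density) continuum model of acetonitrile it is 10.6 kcal/mol; that makes a shift of -1.3 kcal/mol. Taking the 224 counted steps of the class together, the shifts centre on a median of -0.7 kcal/mol, with eight of ten inside -1.2 kcal/mol to -0.3 kcal/mol; this step, itself counted, lies below that span. As for a further step of this class, its barrier in the conductor-like model of acetonitrile less 0.7 kcal/mol stands for the one in the SMD model of acetonitrile, in most cases within 0.5 kcal/mol, the farthest that the span runs from its median; the margin is as wide as the shift scatters in the class and says nothing of a model's accuracy; more than half of the median shift is margin here (0.5 kcal/mol of 0.7 kcal/mol): the direction carries to a further step, the size much less so. Taking this step as the case, 11.9 kcal/mol less 0.7 kcal/mol is 11.2 kcal/mol; the barrier computed in the SMD model of acetonitrile is 10.6 kcal/mol, so that 0.6 kcal/mol lies between the two, outside the margin; the barrier in the conductor-like model of acetonitrile, left as it is, lies 1.3 kcal/mol from the value computed in the SMD model of acetonitrile.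

How often such an estimate holds was counted on some computed cases of the class; for further cases it may hold less often.

On the same geometries the more reliable ωB97M-V/def2-TZVP puts this step's gas-phase barrier 9.6 kcal/mol higher than B3LYP-D3(BJ)/def2-SVP does.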